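Which groups sit at the reacting atoms of `[N-:3]=[N+:2]=[O:6].CC(=O)OCC[C:5]#[CH:1]>>CC(=O)OCC[c:5]1[n:3][n:2][o:6][cH:1]1`? On the alkyne, C1 carries a hydrogen, and C5 carries a chain of two methylene groups that ends in the oxygen of an acetate ester. Nitrous oxide carries no substituent: N2 stands in the middle with a positive formal charge, N3 stands at one end with a negative formal charge, and O6 stands at the other end.

The step drawn here, read from left to right, is a 1,3-dipolar cycloaddition of nitrous oxide to an alkyne.

Which atoms join? Two bonds form. O6 bonds to C1, the alkyne carbon with the hydrogen, and N3 bonds to C5, the alkyne carbon with the chain.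

What is new in the product? O6-C1 and N3-C5 close a ring that also takes in N2, and C1-C5, a triple bond in the alkyne, is drawn as a ring bond. C1 now bears O6 beside its hydrogen, and C5 now bears N3 beside the chain.

Barriers from the separated molecules, in electronic energy, in the gas phase, on geometries optimised at B3LYP-D3(BJ)/def2-SVP. From B3LYP-D3(BJ)/def2-SVP to B3LYP-D3(BJ)/def2-TZVP this step's barrier goes from 23.5 kcal/mol to 27.1 kcal/mol: by +3.6 kcal/mol. The class's own record, 119 steps computed alike: a median move of +3.2 kcal/mol, eight of ten from +2.9 kcal/mol to +3.5 kcal/mol: this step lies over the upper end of that span. Take the barrier at B3LYP-D3(BJ)/def2-SVP of a next step computed alike and add the median of its class; the barrier at B3LYP-D3(BJ)/def2-TZVP should lie within 0.3 kcal/mol of that: the sum lay that near in eight of ten or more of the steps counted. Left as it stands, this step's 23.5 kcal/mol at B3LYP-D3(BJ)/def2-SVP lies 3.6 kcal/mol from its barrier at B3LYP-D3(BJ)/def2-TZVP; the sum with the median is 26.7 kcal/mol, 0.4 kcal/mol the distance left: outside the allowance. This step is itself among the 119 steps counted.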